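The reaction as drawn is `[H]/[N:7]=[CH:6]/C(C)[C:8](O)([C:2]#C)[OH:3]>>C#[C:2][CH:6](C(C)[C:8](O)=[O:3])[NH2:7]`. C6-C2 forms, N7-H3 forms, C8-C2 breaks and O3-H3 breaks. In this step, as in every member of its class, a carbon-carbon bond forms, a hydrogen-nitrogen bond forms, a carbon-carbon bond breaks, a hydrogen-oxygen bond breaks, a carbon-oxygen single bond becomes a double bond and a carbon-nitrogen double bond becomes a single bond; the members are steps that start from one molecule, all from a public data set and recomputed here. In the steps of one class the same bonds change and the same ones share an atom; the members have at most 10 non-hydrogen atoms.

What is the reactant? It is one open-chain molecule with two functional ends, linked through a carbon that bears a methyl group. At one end stands C8, which carries two hydroxyl groups, one of them O3-H3, and an ethynyl group attached through C2. At the other end stands C6, an imine carbon with one hydrogen, double-bonded to N7, and N7 carries a hydrogen of its own.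

What happens at these atoms? The ethynyl group is bonded to C8 in the reactant and to C6 in the product. H3 is bonded to the oxygen O3 in the reactant and to the nitrogen N7 in the product. C8-O3 rises to a double bond, and C6-N7 drops to a single bond. At the saddle point the reacting atoms C2, C8, O3, H3, N7 and C6 form a ring of six atoms.

What does the product hold that is new? A carboxylic acid group stands at C8, with O3 as its carbonyl oxygen, and C6 now bears a primary amino group built on N7, the ethynyl group and its one hydrogen.

The two barriers told here count from the minimum at the reactant end of the path; in this class one molecule passes through the saddle point; all at B3LYP-D3(BJ)/def2-SVP, geometries and harmonic frequencies too, as an ideal gas at 298.15 K and 1 atm. Three terms lead from the electronic barrier to the free energy of activation: zero-point energy, thermal enthalpy, and minus the temperature times the entropy, each as a change. This step's barrier goes from 41.5 kcal/mol in electronic energy to 39.6 kcal/mol in free energy: by -1.9 kcal/mol. In the 30 steps counted for this class the median correction is -2.8 kcal/mol, four in five from -4.2 kcal/mol to -1.8 kcal/mol; this step's correction lies inside that range. With only the electronic barrier of a further step in hand: take off 2.8 kcal/mol, keep 1.4 kcal/mol as margin; at least four of five counted steps lay inside. Checked on this step itself: 38.7 kcal/mol from the rule, 39.6 kcal/mol from the calculation, a distance of 0.9 kcal/mol, inside the margin.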